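How far does the barrier of this step differ from one level of theory to the next?

Begin with the drawing: `N[O:8][CH2:3][O:7][CH3:2]>>[O:7]=[CH2:3].N[O:8][CH3:2]`. C3 is a methylene carbon with two oxygens on it, O7 and O8. O7 carries the methyl carbon C2, and O8 carries the amino group. Reading across the arrow, the methyl group passes from O7 to O8: C2-O8 forms and C2-O7 breaks. C3-O8 breaks as well, and C3-O7 rises to a double bond. So C3 and O7 leave as one small molecule, and the methyl group ends up on O8, next to the amino group. At the saddle point the reacting atoms C2, O7, C3 and O8 form a ring of four atoms.

That saddle point and the minima on both sides were optimised at B3LYP-D3(BJ)/def2-SVP. Every other level here is a single point on those geometries: the structures stay as they are, and the energy is evaluated anew. Three questions are then open. How high is the barrier at the level of the geometry? What does each other level give for the same saddle point? And how far from the first number does each of them stand, and in which direction?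

The level is B3LYP-D3(BJ)/def2-SVP in the gas phase and the energies are given in electronic energy, unless something else is named; a barrier is counted from the minimum at the reactant end of the path. The path from `COCON` has a barrier of 75.3 kcal/mol in electronic energy above the minimum at the reactant end of the path at B3LYP-D3(BJ)/def2-SVP in the gas phase. Now take the other levels in the order of their names. One keeps the basis set of the optimisation. That single point gives a barrier of 75.8 kcal/mol in electronic energy above the minimum at the reactant end of the path at B3LYP/def2-SVP//B3LYP-D3(BJ)/def2-SVP in the gas phase. The other has a different functional and a different basis set. On the same geometries it gives a barrier of 82.8 kcal/mol in electronic energy above the minimum at the reactant end of the path at M06-2X/def2-TZVP//B3LYP-D3(BJ)/def2-SVP in the gas phase.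

The two ends of the path can be asked about in the same way. The optimised minima carry a reaction energy in electronic energy between the minima at the two ends of the path at B3LYP-D3(BJ)/def2-SVP in the gas phase that comes to 12.8 kcal/mol. The first single point yields a reaction energy in electronic energy between the minima at the two ends of the path at B3LYP/def2-SVP//B3LYP-D3(BJ)/def2-SVP in the gas phase that comes to 12.9 kcal/mol. The second yields a reaction energy in electronic energy between the minima at the two ends of the path at M06-2X/def2-TZVP//B3LYP-D3(BJ)/def2-SVP in the gas phase that comes to 14.3 kcal/mol.

That leaves the distance of each single point from the barrier at the geometry's own level, taken in the same order. Set against B3LYP-D3(BJ)/def2-SVP, B3LYP/def2-SVP//B3LYP-D3(BJ)/def2-SVP moves the barrier, counted from the minimum at the reactant end of the path, by 0.5 kcal/mol, which counts as about the same, both in electronic energy in the gas phase. Turning to the second single point, set against B3LYP-D3(BJ)/def2-SVP, M06-2X/def2-TZVP//B3LYP-D3(BJ)/def2-SVP raises the barrier, counted from the minimum at the reactant end of the path, by 7.5 kcal/mol, both in electronic energy in the gas phase.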